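Put yourself in the forecaster's chair. You have the drawn structures and the list of bonds that change, and you have no computed number at all. So what is on the page? Here is the step as drawn: `c1ccccc1Oc1ccc(NC(c2[c:5]([O-:8])nnn2C)=O)cc1.[CH2:3]([Br:9])C=C>>c1cc(Oc2ccccc2)ccc1NC(c1n(C)nn[c:5]1[O:8][CH2:3]C=C)=O.[Br-:9]`.

In kind, the step is a displacement of halide from an alkyl halide by an aryloxide.

Read it with me. The substrate has a ring of five atoms. Its ring carbon C5 bears O8, which carries the formal negative charge. The allyl bromide has its methylene carbon C3 bonded to Br9. Across the arrow, O8-C3 forms and C3-Br9 breaks.

What barrier would you expect from this alone? The forecaster reasoned that the ring and the neighbouring amide spread the negative charge of O8. It judged O8 a weak oxygen nucleophile for that reason. The forecaster argued that the charge in the ion-dipole cluster would leave a real central barrier, but mistakenly called that charge poorly stabilised, when it is well stabilised by the ring and the amide. It expected the contact between the amide and O8 to weaken as charge moved toward bromide, and that should raise the barrier. It expected the vinyl group to help the transition state by overlap with the breaking and forming bonds, and it thought bromide a good leaving group. The forecaster inferred a barrier from that balance.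

And the lengths? A strong new carbon-oxygen bond and a stable bromide should make the step release energy. The forecaster thought the spread-out charge would reduce that drive. The forecaster concluded that the transition state would be slightly early to roughly central. It expected a stretched C3-Br9 and a long O8-C3 in a loose transition state.

Energies and structures were computed with OrbMol v2 (a neural network potential).

Energies are gas-phase electronic energy, measured from the complex of both partners, where nothing else is named. How high is the step? The computation shows a barrier of 15.0 kcal/mol. The blind forecast of 14.0 kcal/mol for the barrier lies 1.0 kcal/mol under the calculated value. The path was traced from a single initial conformer.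

How far have the bonds changed? GFN2-xTB supplied charges and Wiberg bond orders. The computed saddle point has a bond order of 0.33 for O8-C3 at the transition state beside a bond order of 0.42 for C3-Br9. For the bond between the ring carbon and the oxygen you read a bond order of 1.27 for C5-O8. What about charge? The substrate has given up charge at the transition state, and the allyl bromide has taken up charge at the saddle point.

Now the lengths. Take the carbon-bromine bond: you read a C3-Br9 distance of 1.98 Å at the path's reactant end, then a C3-Br9 distance of 2.55 Å in the transition state. The guess of 2.35 Å for C3-Br9 is 0.20 Å shorter than the calculated value. Turn to the carbon-oxygen bond, and you meet an O8-C3 distance of 1.45 Å at the end of the path, then an O8-C3 distance of 2.00 Å at the saddle. The forecast of 2.02 Å for O8-C3 is 0.02 Å longer than the calculated value. The potential imitates ωB97M-V with def2-TZVPD.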